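Notes to self on one fork: the same two molecules start both paths, and what differs is which end of one goes to which end of the other. Start structures: `[N-:1]=[N+:2]=[O:6]` and `COC[C:4](C)=[CH2:8]`. The first is a chain of three atoms, with N2 in the middle, N1 at one end and O6 at the other; as drawn, N1 has a formal minus charge and N2 a formal plus charge. The second is an alkene. Its double bond is C4-C8, where C8 is a bare methylene end and C4 is the substituted carbon, carrying a methyl group and a methoxymethyl group.

Each end of the chain bonds to one alkene carbon, and a ring of five atoms closes. There are two ways of pairing the ends. On the substituted carbon at oxygen path, drawn as `[N-:1]=[N+:2]=[O:6].COC[C:4](C)=[CH2:8]>>COC[C@@:4]1(C)[O:6][N:2]=[N:1][CH2:8]1`, O6-C4 forms and N1-C8 forms, giving `COC[C@]1(C)CN=NO1`. On the substituted carbon at nitrogen path, drawn as `[N-:1]=[N+:2]=[O:6].COC[C:4](C)=[CH2:8]>>COC[C@:4]1(C)[N:1]=[N:2][O:6][CH2:8]1`, O6-C8 forms and N1-C4 forms, giving `COC[C@@:4]1(C)[CH2:8][O:6][N:2]=[N:1]1`. Both rings keep the nitrogen pair, with N1-N2 drawn double on both sides of the arrow. On each path, C4-C8 drops to a single bond, and O6-N2 drops to a single bond too.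

So the open questions are these. How long is each new bond at each transition state, and how far has it come? What barrier does each path show from the shared start, and which barrier is the lower? Where does each transition state sit along its own path? How do the two ring products compare in energy?

Bonds come before energies. For the progress figures, the bond orders are of Wiberg's kind, in the IAO basis, at B3LYP-D3(BJ)/def2-SVP.

Take the substituted carbon at oxygen path to its saddle point. Here oxygen is reaching for the substituted carbon, and the terminal nitrogen for the methylene end. The optimised structure has O6-C4 at 2.12 Å and N1-C8 at 2.00 Å at the transition state of the substituted carbon at oxygen path. In terms of bond order, O6-C4 has made 33% of its change in bond order, and N1-C8 has made 46% of its change in bond order.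

Now swap the pairing. Oxygen is reaching for the methylene end, and the terminal nitrogen for the substituted carbon. The saddle point of the substituted carbon at nitrogen path has O6-C8 at 2.06 Å and N1-C4 at 2.02 Å at the transition state of the substituted carbon at nitrogen path. Again by bond order, O6-C8 has made 38% of its change in bond order, and N1-C4 has made 44% of its change in bond order.

On to the heights. Both paths begin from one pair of molecules, which gives them one common zero. For the energies, unless something else is named, barriers are counted from the separated molecules and given in electronic energy, in the gas phase, at ωB97M-V/def2-TZVP//B3LYP-D3(BJ)/def2-SVP.

Going across the fork, from the substituted carbon at nitrogen path to the substituted carbon at oxygen path the barrier in electronic energy above the separated molecules at ωB97M-V/def2-TZVP//B3LYP-D3(BJ)/def2-SVP in the gas phase goes down by 1.5 kcal/mol, from 29.7 kcal/mol to 28.2 kcal/mol. As the verdict on the barriers, the substituted carbon at oxygen path is favoured over the substituted carbon at nitrogen path, of the paths computed.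

Next question: where does each saddle point sit along its own path? In the calculation, the transition state of the substituted carbon at oxygen path is early, and the transition state of the substituted carbon at nitrogen path is central.

Then the products. The two rings hold the same atoms; they differ in whether O6 is bonded to C4 or to C8. Comparing the two sides of each arrow, the reaction energy in electronic energy between the separate, relaxed molecules of the two sides at ωB97M-V/def2-TZVP//B3LYP-D3(BJ)/def2-SVP in the gas phase on the substituted carbon at nitrogen path, -12.8 kcal/mol, is higher than that on the substituted carbon at oxygen path, -14.8 kcal/mol.

One check remains: what do the barriers look like at the level that produced the geometries? Computed there, the barrier in electronic energy above the separated molecules at B3LYP-D3(BJ)/def2-SVP in the gas phase on the substituted carbon at nitrogen path, 24.3 kcal/mol, is higher than that on the substituted carbon at oxygen path, 22.6 kcal/mol.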